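Faced with `C[C:3](N)=[O:6].C[CH:9]1C[N:4]1O>>C[C:3]1(N)[O:6][CH:9](C)C[N:4]1O`, the forecaster thought of a ring expansion, with a three-membered nitrogen ring opening and a carbonyl group inserted across it. Partner A is `C[C:3](N)=[O:6]`, which bears C3 and O6, and partner B is `C[CH:9]1C[N:4]1O`, which bears N4 and C9. As drawn, partner B is a three-membered ring of N4, C9 and a methylene carbon, with a methyl group on C9 and a hydroxyl group on N4. Partner A carries a methyl group and an amino group on C3, which is doubly bonded to O6. Across the step C9-N4 breaks, N4-C3 and C9-O6 form, and C3-O6 drops to a single bond, so a ring of five atoms closes. The product ring holds O6 and N4, with C3 bearing the methyl and amino groups, C9 keeping its methyl group and N4 keeping its hydroxyl group.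

The forecaster thought of the whole as a formal cycloaddition of a dipole, formed by ring opening, onto the carbon-oxygen double bond. The forecaster reasoned that C9 would tolerate positive charge as the ring bond stretched, because of its methyl group. It reasoned that the hydroxyl group on N4 would help by stabilizing negative charge on the nitrogen. On partner A, the amino group should donate strongly into the carbonyl, which would leave C3 reluctant to accept N4. Breaking a carbon-nitrogen sigma bond while attacking so deactivated a carbonyl should set the height of the barrier, and the forecaster reasoned that charge separation with nothing around to stabilize it would add to it. At the saddle point the C9-N4 bond should be stretched past its normal length and still be unsevered. The forecaster expected N4-C3 to stand at a slightly shorter distance than that, because C3 would already be pyramidalized. The forecaster pictured both bonds at a matching stage of their change and concluded that the transition state would be central.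

The energies come next. What follows is electronic energy at ωB97M-V/def2-TZVP on geometries from B3LYP-D3(BJ)/def2-SVP in the gas phase wherever nothing else is named, with each barrier counted from the separated molecules. The barrier in electronic energy above the separated molecules in the gas phase, always with the saddle point and the minima on both sides as optimised at B3LYP-D3(BJ)/def2-SVP, comes to 45.8 kcal/mol at B3LYP-D3(BJ)/def2-SVP, 58.9 kcal/mol at M06-2X/def2-TZVP and 55.4 kcal/mol at ωB97M-V/def2-TZVP. The blind forecast of 40.0 kcal/mol for the barrier in electronic energy above the separated molecules at ωB97M-V/def2-TZVP//B3LYP-D3(BJ)/def2-SVP in the gas phase lies 15.4 kcal/mol under the calculated value. The saddle point can also be viewed from the side of the partners. The electronic distortion energy of partner A at B3LYP-D3(BJ)/def2-SVP in the gas phase, 38.0 kcal/mol, is smaller than that of partner B, 49.7 kcal/mol. Opposite these costs stands an electronic interaction energy of -41.8 kcal/mol between the two distorted partners at the transition state at B3LYP-D3(BJ)/def2-SVP in the gas phase. The frontier orbitals offer two pairings of the partners: the gap from the HOMO of partner A to the LUMO of partner B at B3LYP-D3(BJ)/def2-SVP, 8.4 eV, is larger than the gap from the HOMO of partner B to the LUMO of partner A at B3LYP-D3(BJ)/def2-SVP, 7.5 eV.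

Now the geometry. At the saddle point the reacting atoms C3, O6, C9 and N4 form a ring of four atoms. The optimised structure has an N4-C3 distance of 1.53 Å at the transition state. The forecast of 2.00 Å for N4-C3 is 0.47 Å longer than the calculated value. The ring bond of partner B goes from a C9-N4 distance of 1.47 Å at the reactant end of the path to a C9-N4 distance of 2.04 Å at the transition state. The forecast of 2.10 Å for C9-N4 is 0.06 Å longer than the calculated value and counts as a hit. The oxygen side of the new ring has a C9-O6 distance of 2.44 Å, set against a C9-O6 distance of 1.43 Å at the product end of the path. The path has a single stage, and the saddle point carries a single imaginary frequency of 308i cm-1. As for the motion across the saddle, C9-O6 makes up 79% of the stretching of the three forming and breaking bonds in the imaginary mode, and C9-N4 makes up 14% of the stretching of the three forming and breaking bonds in the imaginary mode.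

How far have the bonds come? By bond order is meant the Wiberg bond order in the IAO basis, by charge the IAO charge, at B3LYP-D3(BJ)/def2-SVP. The calculation places N4-C3 with a bond order of 0.79 at the transition state, C9-N4 with a bond order of 0.45 and C9-O6 with a bond order of 0.21. The carbonyl link appears as C3-O6 with a bond order of 1.25. Between the partners, partner B has given up 0.36 e of charge at the transition state, and partner A has taken up 0.36 e of charge at the transition state. N4-C3 has covered 84% of the way to its product bond order at the transition state, C9-N4 has covered 53% of the way to its product bond order, and C9-O6 has covered 22% of the way to its product bond order. N4-C3 is thus further along than C9-N4, not at the matching stage that the forecaster pictured. Along the path N4-C3 changes before C9-N4. The three forming and breaking bonds have made 53% of their change in bond order on average at the transition state. The blind forecast that the transition state would be central holds: this is a central transition state.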